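`FC(F)(F)/[CH:8]=[CH:4]/[CH:9]=[CH2:5].C[C:2](C=O)=[CH2:1]`

The bonds to be made join C5 and C8 of the diene `FC(F)(F)/[CH:8]=[CH:4]/[CH:9]=[CH2:5]` to C1 and C2 of the dienophile `C[C:2](C=O)=[CH2:1]`. Whichever way the ends meet, C5-C9, C4-C8 and C2-C1 each drop to a single bond, and C9-C4 rises to a double bond. A ring of six atoms closes.

Where does the fork lie? It lies in the pairing of the ends. On the meta paths C5-C2 and C8-C1 form. On the ortho paths C5-C1 and C8-C2 form. C5 and C1 are methylene ends, C8 carries the trifluoromethyl group, and C2 carries the methyl and formyl groups. The ortho bond C8-C2 therefore joins the two carbons that bear these groups, and the ortho bond C5-C1 joins the two methylene ends.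

Each pairing goes by two names. On an endo path the formyl group on the dienophile points towards the diene's two inner carbons, and on an exo path it points away from them. The exo meta path leads to `C[C@]1(C=O)CC=C[C@H](C(F)(F)F)C1`, the endo meta path to `C[C@@]1(C=O)CC=C[C@H](C(F)(F)F)C1`, the endo ortho path to `C[C@]1(C=O)CCC=C[C@H]1C(F)(F)F` and the exo ortho path to `C[C@]1(C=O)CCC=C[C@@H]1C(F)(F)F`. Three questions are open. How far has each new bond come at each transition state? How high is each barrier? Can the four barriers be told apart?

Progress needs a measure, and bond orders are Wiberg bond orders in the IAO basis, at B3LYP-D3(BJ)/def2-SVP.

Take the exo meta path, where C8, with its trifluoromethyl group, meets the methylene end C1. Its transition state shows 2.54 Å for C5-C2 and 2.10 Å for C8-C1 at the transition state of the exo meta path. Which of the two new bonds has come further here? At the transition state of the exo meta path, C8-C1 is further along than C5-C2. As for the pair, on average the two forming bonds stand at 34% of their change in bond order at the transition state of the exo meta path.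

The endo meta path has the same two bonds to make, with the formyl group turned the other way. The calculation locates 2.55 Å for C5-C2 and 2.09 Å for C8-C1 at the transition state of the endo meta path. Does the same bond stand further along on this path? At the transition state of the endo meta path, C5-C2 is less advanced than C8-C1. For the pair, on average the two forming bonds stand at 34% of their change in bond order at the transition state of the endo meta path.

Now the other pairing. C5-C1 and C8-C2 are the bonds to watch on the endo ortho path, and its optimised structure has 1.98 Å for C5-C1 and 2.78 Å for C8-C2 at the transition state of the endo ortho path. Which of these two has come further? At the transition state of the endo ortho path, C8-C2 is less advanced than C5-C1. Over the pair, on average the two forming bonds stand at 33% of their change in bond order at the transition state of the endo ortho path.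

The exo ortho path makes the same two bonds. In its computed structure, C5-C1 at the transition state of the exo ortho path, 2.00 Å, is shorter than C8-C2, 2.68 Å. How do the two stand in bond order? C5-C1 is further along than C8-C2 at the transition state of the exo ortho path. Over the pair, on average the two forming bonds stand at 35% of their change in bond order at the transition state of the exo ortho path.

How high are the four barriers? All four paths start from the same two molecules, and here the level is ωB97M-V/def2-TZVP//B3LYP-D3(BJ)/def2-SVP in the gas phase, energies are told in electronic energy and a barrier is measured from the separated molecules, save where something else is named. For these paths, in rising order of the barrier in electronic energy above the separated molecules at ωB97M-V/def2-TZVP//B3LYP-D3(BJ)/def2-SVP in the gas phase: the endo ortho path, 19.5 kcal/mol, and the endo meta path, 20.1 kcal/mol, and the exo meta path, 20.3 kcal/mol, and the exo ortho path, 20.3 kcal/mol, about the same. Across the series the calculation spans a range of 0.8 kcal/mol between the lowest and the highest value of the barrier in electronic energy above the separated molecules at ωB97M-V/def2-TZVP//B3LYP-D3(BJ)/def2-SVP in the gas phase in the series.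

Can the endo ortho path and the endo meta path be told apart? The barrier in electronic energy above the separated molecules at ωB97M-V/def2-TZVP//B3LYP-D3(BJ)/def2-SVP in the gas phase of the endo meta path and that of the endo ortho path lie 0.6 kcal/mol apart, which counts as about the same. As a verdict on this pair, the endo ortho path and the endo meta path lie too close to name a winner.

What sets the four transition states apart? One question concerns their place along the paths, and there the transition state is early in all four paths. Another concerns how evenly the two new bonds grow on each path. In rising order of the synchronicity at the transition state: the endo ortho path, 0.48; the exo ortho path, 0.59; the endo meta path, 0.66, and the exo meta path, 0.70, about the same.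

What lies at the product end of each path? In rising order of the reaction energy in electronic energy between the separate, relaxed molecules of the two sides at ωB97M-V/def2-TZVP//B3LYP-D3(BJ)/def2-SVP in the gas phase: the exo meta path, -45.4 kcal/mol; the endo meta path, -44.3 kcal/mol; the exo ortho path, -42.5 kcal/mol; the endo ortho path, -41.1 kcal/mol.

A second set of barriers belongs beside the first. For the first member of the fork there is a 12.8 kcal/mol barrier in electronic energy above the separated molecules at B3LYP-D3(BJ)/def2-SVP in the gas phase on the exo meta path. Next comes a 12.4 kcal/mol barrier in electronic energy above the separated molecules at B3LYP-D3(BJ)/def2-SVP in the gas phase on the endo meta path. Then comes a 10.6 kcal/mol barrier in electronic energy above the separated molecules at B3LYP-D3(BJ)/def2-SVP in the gas phase on the endo ortho path. The set ends with an 11.8 kcal/mol barrier in electronic energy above the separated molecules at B3LYP-D3(BJ)/def2-SVP in the gas phase on the exo ortho path.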